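What has to happen in `c1c(/C=C/C(=O)c2[c:1]([O-:9])c(c(cc2)OC)CC=C(C)C)ccc(c1)OC.c1([CH2:5][Br:3])ccc(cc1)F>>COc1c(CC=C(C)C)[c:1](c(C(=O)/C=C/c2ccc(OC)cc2)cc1)[O:9][CH2:5]c1ccc(cc1)F.[Br-:3]`, and what is the barrier?

O9-C5 forms and C5-Br3 breaks: those are the two bonds to watch. What happens here is an SN2 attack on an alkyl halide by an aryloxide. Take what the drawing gives you. O9 carries the negative charge of the substrate and sits on the ring carbon C1. The ring neighbours of C1 are a carbon bearing the ketone carbonyl and a carbon bearing the branched alkene chain. C5 is a methylene carbon with Br3 on it and a fluorophenyl ring beside it. In the product O9 is bonded to both C1 and C5 and carries no formal charge, and Br3 appears as bromide.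

Several questions are open. How long are the two reacting bonds at the saddle point? What angle do O9, C5 and Br3 make there? Which partner gives electrons?

For scale, the computation gives C5-Br3 measuring 1.98 Å at the reactant end and O9-C5 measuring 1.43 Å at the product end of the path. Between these two pictures, the optimised structure has an O9-C5 distance of 2.06 Å and C5-Br3 at 2.46 Å in the transition state. The angle question has its answer in the same structure, with an angle O9-C5-Br3 of 167° at the saddle point.

How much bonding do those distances carry? For that, GFN2-xTB yielded the Wiberg bond orders and the charges. The optimised structure holds O9-C5 with a bond order of 0.29 at the transition state and C5-Br3 with a bond order of 0.48. What of C1-O9, drawn as a single bond on both sides? The computation yields C1-O9 with a bond order of 1.31.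

Now the electrons. In the calculation, the substrate has given up charge at the transition state, and the fluorobenzyl bromide has taken up charge at the saddle point.

That leaves the height of the step. The neural network potential OrbMol v2 gave both energies and geometries. For the energy, numbers mean gas-phase electronic energy, measured from the two partners' complex, except where stated. On that count, this step has a barrier of 17.1 kcal/mol. The path began from one initial conformer. The potential mimics ωB97M-V in def2-TZVPD.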